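A forecaster working blind had the drawn structures of this step, the bonds that change, the level, the medium and the question asked, and no number from the calculation. Every length and energy at the saddle point lay outside its view. The step as drawn is `O=C1CC[N+:3](=[CH2:6])[N-:8]1.C1CC([CH:4]=[CH2:9])C1>>O=C1CC[N:3]2[CH2:6][C@@H:4](C3CCC3)[CH2:9][N:8]12`. As drawn, from left to right, this step is a 1,3-dipolar cycloaddition of an azomethine imine to an alkene. Partner A is `[CH2:6]=[N+:3]1CCC(=O)[N-:8]1`, which bears N3, C6 and N8, and partner B is `[CH2:9]=[CH:4]C1CCC1`, which bears C4 and C9.

Partner A is a five-membered ring that contains a carbonyl group. N3 bears the positive formal charge and a double bond to the methylene carbon C6, while N8 bears the negative formal charge and is bonded to N3 and to the carbonyl carbon. In partner B, C4 carries the cyclobutyl group and is doubly bonded to the terminal carbon C9. Two bonds form, C6-C4 and N8-C9. C6-N3 drops to a single bond and C4-C9 drops to a single bond. The product keeps the carbonyl ring and has C4, with its cyclobutyl group, bonded to C6 and C9.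

The forecaster reasoned that the cyclobutyl group would encumber the approach at C4. It expected C6-C4 to be somewhat less developed than N8-C9 at the transition state, with the nitrogen-carbon bond leading. The forecaster judged that both distances should lie inside van der Waals contact yet remain distant from their final bond lengths. It concluded that the transition state should be central. The forecaster reasoned that an alkene bearing only an alkyl group should face a real barrier against a stabilized dipole. It guessed a figure above the complex of the two partners.

In the calculation the path has a saddle point with a single imaginary frequency of 367i cm-1, and the path runs in one stage. The transition state of this path is exo. C6-C4 makes up 66% of the stretching of the two forming bonds in the imaginary mode, and N8-C9 makes up 34% of the stretching of the two forming bonds in the imaginary mode. Turning to the distances, the optimised structure has C6-C4 at 2.16 Å at the transition state. The forecast of 2.30 Å for C6-C4 is 0.14 Å longer than the calculated value and counts as a hit. The other forming bond stands at N8-C9 at 2.25 Å. The forecast of 2.20 Å for N8-C9 is 0.05 Å shorter than the calculated value and counts as a hit. Once the ring has closed, the same pair stands at C6-C4 at 1.54 Å at the product end of the path and N8-C9 at 1.44 Å.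

By bond order is meant the Wiberg bond order in the IAO basis, by charge the IAO charge, at B3LYP-D3(BJ)/def2-SVP. How far have the bonds come by the saddle point? The forming pair carries a bond order of 0.39 for C6-C4 at the transition state and a bond order of 0.31 for N8-C9. The two bonds drawn double in the partners carry a bond order of 1.36 for C6-N3 and a bond order of 1.52 for C4-C9. On the scale of the whole change, C6-C4 has covered 40% of the way to its product bond order, and N8-C9 has covered 31% of the way to its product bond order. The blind forecast that N8-C9 would lead does not hold: C6-C4 is further along. In the same terms, the two forming bonds have made 36% of their change in bond order on average, with a synchronicity of 0.88 at the transition state. The blind forecast that the transition state would be central does not hold: the transition state is early.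

Two further quantities describe the encounter. On the frontier orbitals, the gap from the HOMO of partner A to the LUMO of partner B at B3LYP-D3(BJ)/def2-SVP, 6.5 eV, is larger than the gap from the HOMO of partner B to the LUMO of partner A at B3LYP-D3(BJ)/def2-SVP, 5.2 eV. The partners carry a net charge of -0.01 e on partner A at the transition state and a net charge of 0.01 e on partner B at the transition state.

The energies come next. Unless the sentence names something else, read every energy as electronic energy at B3LYP-D3(BJ)/def2-TZVP on geometries from B3LYP-D3(BJ)/def2-SVP in the gas phase and every barrier as measured from the complex of the two partners. The saddle point can be taken apart into distortion and interaction. The electronic distortion energy of partner B at B3LYP-D3(BJ)/def2-SVP in the gas phase, 8.6 kcal/mol, is smaller than that of partner A, 13.8 kcal/mol. Beside these stands an electronic interaction energy of -16.4 kcal/mol between the two distorted partners at the transition state at B3LYP-D3(BJ)/def2-SVP in the gas phase. The whole step carries a reaction energy of -28.1 kcal/mol in electronic energy between the minima at the two ends of the path at B3LYP-D3(BJ)/def2-TZVP//B3LYP-D3(BJ)/def2-SVP in the gas phase. Two continuum media extend the picture. At B3LYP-D3(BJ)/def2-SVP, in electronic energy, the SMD (solvation model based on density) continuum model of acetonitrile in place of the gas phase raises the barrier, counted from the separated molecules, by 3.4 kcal/mol. At B3LYP-D3(BJ)/def2-SVP, in electronic energy, the SMD (solvation model based on density) continuum model of toluene in place of the gas phase raises the barrier, counted from the separated molecules, by 1.7 kcal/mol. Last comes the height of the barrier itself. Keeping the structures of the saddle point and of the minima on both sides as B3LYP-D3(BJ)/def2-SVP gave them, the barrier in electronic energy above the complex of the two partners in the gas phase is 13.7 kcal/mol at B3LYP-D3(BJ)/def2-SVP, 16.0 kcal/mol at B3LYP/6-31G(d), 13.8 kcal/mol at M06-2X/6-31G(d), 15.3 kcal/mol at ωB97X-D/def2-SVP and 16.1 kcal/mol at B3LYP-D3(BJ)/def2-TZVP. The blind forecast of 22.0 kcal/mol for the barrier in electronic energy above the complex of the two partners at B3LYP-D3(BJ)/def2-TZVP//B3LYP-D3(BJ)/def2-SVP in the gas phase lies 5.9 kcal/mol over the calculated value. On the same geometries the more reliable ωB97M-V/def2-TZVP gives this step a reaction energy of -38.9 kcal/mol.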